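`CCC[N-:5]/[N+:3](C)=[N:2]/C.C[CH:7]=[CH2:9]`

The terminal nitrogen N5 of `CCC[N-:5]/[N+:3](C)=[N:2]/C` carries a propyl group and a formal negative charge. The central nitrogen N3 carries a methyl group and a formal positive charge, and the other terminus N2, double-bonded to N3, carries a methyl group as well. In `C[CH:7]=[CH2:9]` the methyl group stands on C7, and C9 is a methylene end, joined to C7 by the double bond.

The step as drawn is `CCC[N-:5]/[N+:3](C)=[N:2]/C.C[CH:7]=[CH2:9]>>CCC[N:5]1[N:3](C)[N:2](C)[CH2:9][C@@H:7]1C`. The step drawn here, read from left to right, is a 1,3-dipolar cycloaddition of an azimine to an alkene. Two bonds form, N2-C9 and N5-C7, and they close a five-membered ring of three nitrogens and two carbons. N2-N3 drops to a single bond, and C9-C7 drops to a single bond. The methyl-bearing C7 ends up on the propyl-bearing N5, and C9 ends up on N2.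

The forecaster reasoned that weak nitrogen-nitrogen pi bonding should make the azimine quite reactive toward a simple alkene. The forecaster judged the alkene to be only weakly activated. The forecaster argued that the dipole would outweigh this, and it expected no large distortion penalty. For the overall change, two new nitrogen-carbon sigma bonds would replace a carbon-carbon pi bond and a nitrogen-nitrogen pi bond. The forecaster reasoned that the charge-separated dipole would start high in energy, and it pictured the product ring as an ordinary saturated heterocycle. The reaction should therefore be strongly downhill.

On the energies that follow, unless something else is named, barriers are counted from the separated molecules and given in electronic energy, in the gas phase, at ωB97M-V/def2-TZVP//B3LYP-D3(BJ)/def2-SVP. The calculation places the transition state at a barrier of 20.1 kcal/mol at ωB97M-V/def2-TZVP//B3LYP-D3(BJ)/def2-SVP in the gas phase, in electronic energy, above the separated molecules. The blind forecast of 14.0 kcal/mol for the barrier in electronic energy above the separated molecules at ωB97M-V/def2-TZVP//B3LYP-D3(BJ)/def2-SVP in the gas phase turned out 6.1 kcal/mol too low.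

Several barriers belong to this one saddle point, one for each kind of energy. Zero-point energy comes in next, with a barrier of 22.0 kcal/mol at ωB97M-V/def2-TZVP//B3LYP-D3(BJ)/def2-SVP in the gas phase, in electronic energy with zero-point energy, above the separated molecules. The enthalpy of activation is the enthalpy difference between the transition state and the reactants. For this step the enthalpy view gives a barrier of 21.2 kcal/mol at ωB97M-V/def2-TZVP//B3LYP-D3(BJ)/def2-SVP in the gas phase, in enthalpy, above the separated molecules. Harmonic free energy brings a barrier of 35.0 kcal/mol at ωB97M-V/def2-TZVP//B3LYP-D3(BJ)/def2-SVP in the gas phase, in free energy (harmonic, 1 atm), above the separated molecules. The treatment of the low modes after Grimme yields a barrier of 35.2 kcal/mol at ωB97M-V/def2-TZVP//B3LYP-D3(BJ)/def2-SVP in the gas phase, in free energy (low modes after Grimme, 1 atm), above the separated molecules. The standard state is the remaining choice. For the harmonic treatment it gives a barrier of 33.1 kcal/mol at ωB97M-V/def2-TZVP//B3LYP-D3(BJ)/def2-SVP in the gas phase, in free energy (harmonic, 1 M), above the separated molecules. For the low modes after Grimme it gives a barrier of 33.3 kcal/mol at ωB97M-V/def2-TZVP//B3LYP-D3(BJ)/def2-SVP in the gas phase, in free energy (low modes after Grimme, 1 M), above the separated molecules.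

The step leads to the ring `CCCN1[C@@H](C)CN(C)N1C`. The calculation finds a -36.5 kcal/mol reaction energy at ωB97M-V/def2-TZVP//B3LYP-D3(BJ)/def2-SVP in the gas phase, in electronic energy, between the separate, relaxed molecules of the two sides. The blind forecast of -38.0 kcal/mol for the reaction energy in electronic energy between the separate, relaxed molecules of the two sides at ωB97M-V/def2-TZVP//B3LYP-D3(BJ)/def2-SVP in the gas phase turned out 1.5 kcal/mol too low, which counts as a hit. The path itself has a -29.5 kcal/mol reaction energy at ωB97M-V/def2-TZVP//B3LYP-D3(BJ)/def2-SVP in the gas phase, in electronic energy, between the minima at the two ends of the path. The geometry method has a -24.1 kcal/mol reaction energy at B3LYP-D3(BJ)/def2-SVP in the gas phase, in electronic energy, between the minima at the two ends of the path.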